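`C[N+:2](=[CH2:4])[C-:1](C1CC1)[CH:5]=[C:3](C)[CH3:10]`

H10-C4 forms and H10-C10 breaks in the step drawn as `C[N+:2](=[CH2:4])[C-:1](C1CC1)[CH:5]=[C:3](C)[CH3:10]>>C[N:2]([CH3:4])/[C:1](C1CC1)=[CH:5]\[C:3](C)=[CH2:10]`.

As drawn, from left to right, this step is a [1,6] shift of hydrogen from a methyl group, cis to the dipole on the far carbon of the vinyl group, to the methylene end of a vinyl azomethine ylide, giving an N-methyl-1-aminodiene.

H10 starts on C10, one of the two methyl carbons on C3, and ends on C4, the methylene carbon double-bonded to N2. Between these two carbons runs a chain through C3, C5, C1 and N2. C1 bears the cyclopropyl group and the formal negative charge; N2 bears a methyl group and the formal positive charge.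

The drawing asks for more than the move of one atom. C10-C3 rises to a double bond and C5-C1 rises to a double bond. C3-C5 drops to a single bond and N2-C4 drops to a single bond. C4 ends as a methyl group on N2, and the product carries no formal charge.

How far has H10 travelled at the transition state, and has either of its two bonds moved further than the other? How much of the chain has changed by then?

Start with the distances around H10. The saddle point shows H10-C4 at 1.53 Å and H10-C10 at 1.28 Å at the transition state. For comparison, the optimised minima have H10-C10 measuring 1.12 Å at the reactant end of the path and H10-C4 measuring 1.11 Å at the product end of the path.

Distances alone leave the progress of each bond open. Bond orders are Wiberg bond orders in the IAO basis and charges are IAO charges, at B3LYP-D3(BJ)/def2-SVP. The saddle point carries H10-C4 with a bond order of 0.35 at the transition state and H10-C10 with a bond order of 0.59. H10-C4 has covered 34% of the way to its product bond order, and H10-C10 has covered 35% of the way to its product bond order. Put as a comparison, at the transition state, H10-C10 and H10-C4 are about equally far along. The calculation assigns this structure a synchronicity of 0.98 at the transition state. Along the reaction coordinate, the saddle point is early, and the path has a single stage.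

What of the chain between C10 and C4? The same structure holds C5-C1 with a bond order of 1.35 at the transition state and C3-C5 with a bond order of 1.46. At the two outer bonds it holds C10-C3 with a bond order of 1.26 and N2-C4 with a bond order of 1.21.

With formal charges on N2 and C1 in the drawing, does H10 move as a charged atom? The migrating atom has a charge of 0.13 e on H10 at the reactant end of the path and a charge of 0.14 e on H10 at the transition state. The receiving carbon has a charge of -0.35 e on C4 at the reactant end of the path and a charge of -0.32 e on C4 at the transition state.

How high is the climb? The level is ωB97M-V/def2-TZVP//B3LYP-D3(BJ)/def2-SVP in the gas phase, the energies are given in electronic energy and a barrier is counted from the minimum at the reactant end of the path, unless something else is named. The barrier in electronic energy above the minimum at the reactant end of the path in the gas phase, always with the saddle point and the minima on both sides as optimised at B3LYP-D3(BJ)/def2-SVP, comes to 3.5 kcal/mol at B3LYP-D3(BJ)/def2-SVP, 4.5 kcal/mol at M06-2X/6-31G(d), 3.5 kcal/mol at PBE0-D3(BJ)/def2-TZVP, 5.4 kcal/mol at ωB97X-D/def2-TZVP and 6.2 kcal/mol at ωB97M-V/def2-TZVP.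

Does a continuum of solvent around the molecule change the height? Going from the gas phase to the SMD (solvation model based on density) continuum model of acetonitrile at B3LYP-D3(BJ)/def2-SVP, in electronic energy, moves the barrier, counted from the reactant at its lowest located minimum, by 0.4 kcal/mol: the two values count as about the same. For the second solvent, going from the gas phase to the SMD (solvation model based on density) continuum model of toluene at B3LYP-D3(BJ)/def2-SVP, in electronic energy, moves the barrier, counted from the reactant at its lowest located minimum, by 0.2 kcal/mol: the two values count as about the same.

Where does the step end? The path closes with a -26.9 kcal/mol reaction energy at ωB97M-V/def2-TZVP//B3LYP-D3(BJ)/def2-SVP in the gas phase, in electronic energy, between the minima at the two ends of the path.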